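When the two molecules close a ring, which carbon of the triple bond ends up bonded to which end of the other molecule?

Good question, and it starts from what the two routes share. Both begin from the same pair of structures. One is `C/[N+:6]([CH2-:2])=[CH:9]\C`: N6 is bonded to the methylene end C2 and double-bonded to C9, and C9 carries a methyl group. The other is `CS[C:3]#[C:1]C`: C3 carries the methylthio group, C1 carries a methyl group, and a triple bond joins them. C2 and C9 each have to find one carbon of that triple bond, and there are two ways of pairing them.

On the path named methylthio-bearing carbon at substituted carbon, `C/[N+:6]([CH2-:2])=[CH:9]\C.CS[C:3]#[C:1]C>>CS[C:3]1=[C:1](C)[CH2:2][N:6](C)[C@H:9]1C`, C9-C3 forms and C2-C1 forms. The methylthio group ends up on the ring carbon bonded to C9, the carbon with the methyl group. On the path named methylthio-bearing carbon at unsubstituted carbon, `C/[N+:6]([CH2-:2])=[CH:9]\C.CS[C:3]#[C:1]C>>CS[C:3]1=[C:1](C)[C@@H:9](C)[N:6](C)[CH2:2]1`, the pairing is crossed: C9-C1 forms and C2-C3 forms, and the methylthio group ends up on the ring carbon bonded to the methylene C2. Let us call them the substituted path and the unsubstituted path. Each way, two bonds form, a ring of five atoms closes, C9-N6 drops to a single bond, and the triple bond between C3 and C1 becomes a double bond.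

Before we measure anything, bond orders are Wiberg bond orders in the IAO basis and charges are IAO charges, at B3LYP-D3(BJ)/def2-SVP. Now the open questions. How far apart are the reacting carbons at each transition state? Has one new bond come further than the other? What barrier does each path have, and is there a gap between them?

Take the substituted path to its saddle point, where the calculation finds lengths of 2.71 Å for C9-C3 and 2.53 Å for C2-C1 at the transition state of the methylthio-bearing carbon at substituted carbon path. Now the crossed pairing, where the optimised structure has lengths of 2.58 Å for C9-C1 and 2.59 Å for C2-C3 at the transition state of the methylthio-bearing carbon at unsubstituted carbon path.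

With both geometries in hand we can turn to energies, and the level is ωB97M-V/def2-TZVP//B3LYP-D3(BJ)/def2-SVP in the gas phase and the energies are given in electronic energy, unless something else is named; a barrier is counted from the separated molecules. Placed side by side, the barrier in electronic energy above the separated molecules at ωB97M-V/def2-TZVP//B3LYP-D3(BJ)/def2-SVP in the gas phase on the methylthio-bearing carbon at substituted carbon path, -3.5 kcal/mol, and that on the methylthio-bearing carbon at unsubstituted carbon path, -3.2 kcal/mol, are about the same. Put as one gap, the barrier in electronic energy above the separated molecules at ωB97M-V/def2-TZVP//B3LYP-D3(BJ)/def2-SVP in the gas phase of the methylthio-bearing carbon at unsubstituted carbon path and that of the methylthio-bearing carbon at substituted carbon path lie 0.3 kcal/mol apart, which counts as about the same. Is there a verdict on the two paths? The methylthio-bearing carbon at substituted carbon path and the methylthio-bearing carbon at unsubstituted carbon path lie too close to name a winner.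

Can the transition states themselves be told apart? Which bond has come further on the substituted path? At the transition state of the methylthio-bearing carbon at substituted carbon path, C2-C1 and C9-C3 are about equally far along. And on the unsubstituted path? At the transition state of the methylthio-bearing carbon at unsubstituted carbon path, C9-C1 and C2-C3 are about equally far along. Where along the way do the two saddle points sit? The transition state is early in both paths.

Does charge tell them apart? The two paths are about the same in the charge on C9 and the charge on C2, all at the transition state. The carbons of the old triple bond can be taken path by path. The substituted path has C3 with a charge of -0.28 e at the transition state of the methylthio-bearing carbon at substituted carbon path and C1 with a charge of -0.08 e. The unsubstituted path has C1 with a charge of -0.10 e at the transition state of the methylthio-bearing carbon at unsubstituted carbon path and C3 with a charge of -0.26 e.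

What of the two ring products, `CSC1=C(C)CN(C)[C@H]1C` and `CSC1=C(C)[C@@H](C)N(C)C1`? The reaction energy in electronic energy between the separate, relaxed molecules of the two sides at ωB97M-V/def2-TZVP//B3LYP-D3(BJ)/def2-SVP in the gas phase on the methylthio-bearing carbon at substituted carbon path, -91.9 kcal/mol, and that on the methylthio-bearing carbon at unsubstituted carbon path, -91.9 kcal/mol, are about the same. A second pair of barriers stands beside the first: the barrier in electronic energy above the separated molecules at B3LYP-D3(BJ)/def2-SVP in the gas phase on the methylthio-bearing carbon at substituted carbon path, -5.9 kcal/mol, and that on the methylthio-bearing carbon at unsubstituted carbon path, -5.6 kcal/mol, are about the same.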